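`CC(=O)OC[C:6]1=[CH:3][C:8](=O)[C:1]1(C)C`

Read as drawn, the reactant is a four-membered carbon ring made up of C1, C3, C6 and C8. C1 bears two methyl groups and is joined to both C6 and C8. C8 is the carbonyl carbon of the ring. C3 carries one hydrogen and is doubly bonded to C6, which bears the acetoxymethyl group. That group is attached through its methylene carbon, so the ester function stands one atom away from the ring. The step as drawn is `CC(=O)OC[C:6]1=[CH:3][C:8](=O)[C:1]1(C)C>>CC(=O)OC[C:6]([CH:3]=[C:8]=O)=[C:1](C)C`.

As drawn, from left to right, this step is an electrocyclic ring opening of a cyclobutenone to a vinylketene.

Set side by side, the two structures demand four changes: C8-C1 breaks, C8-C3 rises to a double bond, C6-C1 rises to a double bond, and C3-C6 drops to a single bond. In the open form, C8 is bonded only to its oxygen and to C3, while C1 keeps its two methyl groups and C6 keeps the acetoxymethyl group.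

From these structures one would expect a path with one transition state, since no other bond is made or broken. The forecaster reasoned that the motion should be concerted and should run in one stage. It reasoned too that the groups on the ring should influence the barrier modestly. The forecaster expected the two ends of the path to lie close in energy, so the transition state should sit roughly midway.

For the energies that come next, the level is B3LYP-D3(BJ)/def2-SVP in the gas phase and the energies are given in electronic energy, unless something else is named; a barrier is counted from the minimum at the reactant end of the path. The bond orders are of Wiberg's kind, in the IAO basis.

The bond to watch in the calculation is C8-C1. 2% into the stretch of the path in which the bonds change, the electronic energy at B3LYP-D3(BJ)/def2-SVP in the gas phase stands at 12.6 kcal/mol above the minimum at the reactant end of the path; C8-C1 is 1.66 Å long (bond order 0.84).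

Where along that stretch does the transition state lie? The transition state comes at 51% of the stretch of the path in which the bonds change. And where does C8-C1 stand in its own change? C8-C1 reaches half of its change at 45% of that stretch. On the position of the saddle point, the blind forecast that the transition state would be central holds: judged by how far the bond changes have come, the transition state is central.

The climb to that saddle point is a barrier in electronic energy above the minimum at the reactant end of the path at B3LYP-D3(BJ)/def2-SVP in the gas phase that comes to 26.6 kcal/mol. Beside it stands a barrier in electronic energy above the minimum at the reactant end of the path at ωB97M-V/def2-TZVP//B3LYP-D3(BJ)/def2-SVP in the gas phase that comes to 30.6 kcal/mol. The blind forecast of 29.0 kcal/mol for the barrier in electronic energy above the minimum at the reactant end of the path at B3LYP-D3(BJ)/def2-SVP in the gas phase was 2.4 kcal/mol too high.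

Beyond the saddle point, the bond to read is again C8-C1. 98% into the stretch of the path in which the bonds change, the electronic energy at B3LYP-D3(BJ)/def2-SVP in the gas phase stands at 16.6 kcal/mol above the minimum at the reactant end of the path; C8-C1 is 2.54 Å long (bond order 0.10). At 98% of that stretch the path is not yet at its end: the energy there lies 18.3 kcal/mol above the minimum at the product end of the path. The calculation gives a reaction energy of -1.7 kcal/mol in electronic energy between the minima at the two ends of the path at B3LYP-D3(BJ)/def2-SVP in the gas phase. The blind forecast that the path would run in one stage holds: the path has a single stage.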